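`C/[C:1](c1c(F)c(F)c(F)c(F)c1F)=[S+:8]\[O-:7].FC(F)(F)[C:2]#[CH:6]`

How high is the barrier when this sulfine meets this alkyne, and which of the many possible numbers counts as the barrier?

Let us begin with the groups on the reacting atoms. C1 carries a methyl group and a pentafluorophenyl group, and it is double-bonded to S8, which carries O7. The alkyne has a trifluoromethyl group on C2 and a hydrogen on C6. Drawn in full, the step is `C/[C:1](c1c(F)c(F)c(F)c(F)c1F)=[S+:8]\[O-:7].FC(F)(F)[C:2]#[CH:6]>>C[C@@:1]1(c2c(F)c(F)c(F)c(F)c2F)[S:8][O:7][C:2](C(F)(F)F)=[CH:6]1`. As drawn, from left to right, this step is a 1,3-dipolar cycloaddition of a sulfine (a thiocarbonyl oxide) to an alkyne. Two bonds form, C1-C6 and O7-C2, while C1-S8 drops to a single bond and C2-C6 drops from a triple to a double bond. The product ring holds five atoms: C1, S8, O7, C2 and C6.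

Now take a blind look at the energy. The forecaster reasoned that both partners were electron-poor, and that their frontier orbitals were a poor match. It expected the pentafluorophenyl group to twist at some cost as C1 turned tetrahedral. The forecaster reasoned that the open alkyne end at C6 would offset part of that. For the overall step, the forecaster reasoned that two new single bonds would outweigh the pi bonding given up. It expected the weak sulfur-oxygen single bond to hold the gain back, and it still expected a downhill step.

For the numbers, barriers are counted from the separated molecules; unless something else is named they are given in electronic energy, in the gas phase, at ωB97M-V/def2-TZVP//B3LYP-D3(BJ)/def2-SVP. The calculation has a barrier of 22.0 kcal/mol in electronic energy above the separated molecules at ωB97M-V/def2-TZVP//B3LYP-D3(BJ)/def2-SVP in the gas phase. The blind forecast of 19.0 kcal/mol for the barrier in electronic energy above the separated molecules at ωB97M-V/def2-TZVP//B3LYP-D3(BJ)/def2-SVP in the gas phase was 3.0 kcal/mol too low.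

Let us walk through the kinds of energy for this same saddle point. The first stop brings a barrier of 22.8 kcal/mol in electronic energy with zero-point energy above the separated molecules at ωB97M-V/def2-TZVP//B3LYP-D3(BJ)/def2-SVP in the gas phase. Thermal terms bring a barrier of 22.2 kcal/mol in enthalpy above the separated molecules at ωB97M-V/def2-TZVP//B3LYP-D3(BJ)/def2-SVP in the gas phase. The free energy of activation is the free-energy gap between the saddle point and the reactants in their standard state, the quantity that enters the rate. The harmonic treatment yields a barrier of 35.9 kcal/mol in free energy (harmonic, 1 atm) above the separated molecules at ωB97M-V/def2-TZVP//B3LYP-D3(BJ)/def2-SVP in the gas phase. The Grimme treatment yields a barrier of 36.8 kcal/mol in free energy (low modes after Grimme, 1 atm) above the separated molecules at ωB97M-V/def2-TZVP//B3LYP-D3(BJ)/def2-SVP in the gas phase. Changing the standard state brings a barrier of 34.0 kcal/mol in free energy (harmonic, 1 M) above the separated molecules at ωB97M-V/def2-TZVP//B3LYP-D3(BJ)/def2-SVP in the gas phase. The last combination brings a barrier of 34.9 kcal/mol in free energy (low modes after Grimme, 1 M) above the separated molecules at ωB97M-V/def2-TZVP//B3LYP-D3(BJ)/def2-SVP in the gas phase.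

Every value so far starts from the separated molecules. The other starting point is the minimum at the reactant end of the path. From there the calculation has a barrier of 26.5 kcal/mol in electronic energy above the complex of the two partners at ωB97M-V/def2-TZVP//B3LYP-D3(BJ)/def2-SVP in the gas phase. Its free-energy counterpart is a barrier of 28.5 kcal/mol in free energy (low modes after Grimme, 1 M) above the complex of the two partners at ωB97M-V/def2-TZVP//B3LYP-D3(BJ)/def2-SVP in the gas phase.

Where does the step lead? The path ends with a reaction energy of -48.2 kcal/mol in electronic energy between the minima at the two ends of the path at ωB97M-V/def2-TZVP//B3LYP-D3(BJ)/def2-SVP in the gas phase. The geometry optimisation itself shows a reaction energy of -55.6 kcal/mol in electronic energy between the minima at the two ends of the path at B3LYP-D3(BJ)/def2-SVP in the gas phase. The two sides have a reaction energy of -52.8 kcal/mol in electronic energy between the separate, relaxed molecules of the two sides at ωB97M-V/def2-TZVP//B3LYP-D3(BJ)/def2-SVP in the gas phase. The blind forecast of -34.0 kcal/mol for the reaction energy in electronic energy between the separate, relaxed molecules of the two sides at ωB97M-V/def2-TZVP//B3LYP-D3(BJ)/def2-SVP in the gas phase was 18.8 kcal/mol too high.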